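How far along its path does the saddle point of this step lie, and where does that place it among the steps of its class?

At the reactant end of the path, before any bond has started to change, there is one molecule, and the step as drawn reads `COC(=O)[C:7]1=[C:9](c2cccc(Cl)c2)[CH2:3][S:2](=O)(=O)[CH2:5]1>>COC(=O)[C:7]([C:9](c1cccc(Cl)c1)=[CH2:3])=[CH2:5].O=[S:2]=O`. The step drawn here, read from left to right, is a cheletropic loss of sulfur dioxide from a 3-sulfolene to a diene.

The reactant `COC(=O)[C:7]1=[C:9](c2cccc(Cl)c2)[CH2:3][S:2](=O)(=O)[CH2:5]1` holds a five-membered ring made of the atoms C7, C9, C3, S2 and C5. C7 and C9 are joined by the one carbon-carbon double bond of the ring. C3 and C5 are methylene carbons: C3 links C9 to S2, and C5 links C7 to S2. S2 carries two oxygen atoms, each drawn with a double bond.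

The reacting atoms bear the following groups. C7 carries the methyl ester group, attached through its carbonyl carbon. C9 carries the aryl ring, a phenyl ring with a chlorine atom in the meta position. C3 and C5 carry hydrogen atoms alone, apart from their ring bonds. The ring is therefore unsymmetrical: the ester-bearing C7 stands next to C5, and the aryl-bearing C9 stands next to C3.

Now the bonds. C3-S2 and C5-S2 break, and S2 leaves with its two oxygen atoms as sulfur dioxide, `O=S=O`. The four carbons C3, C9, C7 and C5 remain linked as a chain. C3-C9 rises to a double bond, and C7-C5 rises to a double bond as well. C9-C7 drops to a single bond. All five bonds of the ring thus change, while the drawn bonds outside the ring keep their drawn order. The chain that remains is the diene `[CH2:5]=[C:7]([C:9](=[CH2:3])c1cccc(Cl)c1)C(=O)OC`. Its two ends are the methylene carbons C3 and C5, and its two inner carbons are C9, still bearing the aryl ring, and C7, still bearing the ester group.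

A bond's progress is the share made of its change in Wiberg bond order from end to end of the path; the energies, electronic, in the gas phase, at B3LYP-D3(BJ)/def2-SVP, count from the minimum at the reactant end of the path. The barrier comes to 19.4 kcal/mol, the reaction energy to -1.4 kcal/mol. The saddle point in numbers: C3-S2 2.38 Å (bond order 0.31) and C5-S2 2.28 Å (bond order 0.36). The 408 steps of its class, computed alike, have a median of 54% for how far the two breaking bonds have come at the saddle point, and eight of ten lie between 50% and 58%; here it is 57% on the mean: this step lies at the upper edge of that span, within a point of its end. Halved at the median of their reaction energies, +1.1 kcal/mol, these steps show a median of 54% at the saddle points of the half with the lower reaction energies and of 55% in the other half: within a point of each other: in this class the two halves do not part; this step is of the half with the lower reaction energies. Over 87 classes computed alike the classes' saddle points lie at a median of 27% in the most downhill third of the classes, by their median reaction energies (-107.9 kcal/mol to -31.5 kcal/mol), of 39% in the middle third and of 51% in the third at the uphill end (-9.5 kcal/mol to +39.7 kcal/mol); this step's class, at +1.1 kcal/mol, stands in the last third; for related steps textbooks know this direction, the more downhill the earlier the saddle point, as the Hammond postulate. On a next step of this step's class allow for 4 points to either side of the class's median: eight of ten or more of its steps lie within that. The def2-SVP basis is too small for the bonds of oxidised sulfur. B3LYP-D3(BJ)/def2-SVP puts this step's barrier too low: on the same geometries ωB97M-V/def2-TZVP gives 33.4 kcal/mol. For steps of this kind ωB97M-V/def2-TZVP puts the reaction energy about 13 kcal/mol higher than B3LYP-D3(BJ)/def2-SVP does, which would make it about +12 kcal/mol for this step. In electronic energy the step is therefore uphill, not downhill. At ωB97M-V/def2-TZVP the median reaction energy for this step's class would be about +14 kcal/mol in place of +1.1 kcal/mol.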